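Notes to self on this step: `CC(=O)Oc1cccc([C:3]#[N+:1][S-:8])c1.CO[CH:5]=[CH2:6]>>CO[C@H:5]1[S:8][N:1]=[C:3](c2cccc(OC(C)=O)c2)[CH2:6]1`.

The forecaster pictured a linear dipole with carbon at one terminus and sulfur at the other, adding across the alkene double bond. As drawn, from left to right, this step is a 1,3-dipolar cycloaddition of a nitrile sulfide to an alkene. Partner A is `CC(=O)Oc1cccc([C:3]#[N+:1][S-:8])c1`, which bears N1, C3 and S8, and partner B is `[CH2:6]=[CH:5]OC`, which bears C5 and C6. Reading the drawing: C3 carries the aryl ring with its ester group in the meta position, C5 carries the methoxy group, and C6 is the methylene end. Two bonds form, C3-C6 and S8-C5, while C6-C5 drops to a single bond and C3-N1 drops from a triple to a double bond. The product is a five-membered ring.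

The forecaster reasoned that the methoxy oxygen would push density onto C6. It reasoned that C5 would bear any positive charge in a polar description. To the forecaster C3 was the electrophilic terminus of the dipole and S8 the soft, nucleophilic one. The main interaction should be C6 donating into C3, with S8 closing onto C5. C3-C6 should then be well advanced at the saddle, and S8-C5 should still be long. The forecaster reasoned that large sulfur with its long bonds would push S8-C5 further outward. A reactive, high-energy dipole meeting a well-matched alkene should face a low barrier. The forecaster expected a strongly exothermic step, which should put the saddle early with both forming bonds still long.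

Now the calculation, geometry to begin with. The optimised saddle point has a C3-C6 distance of 2.21 Å at the transition state; the forecast of 2.20 Å for C3-C6 came out 0.01 Å too short, which counts as a hit. The sulfur end of the new ring is the other contact, and there the saddle point has an S8-C5 distance of 2.97 Å; the forecast of 2.65 Å for S8-C5 came out 0.32 Å too short. Set against those, the ring closes with a C3-C6 distance of 1.52 Å at the product end of the path and an S8-C5 distance of 1.88 Å.

On to the energy side, and the question of how high the climb is. What follows is electronic energy at ωB97M-V/def2-TZVP on geometries from B3LYP-D3(BJ)/def2-SVP in the gas phase wherever nothing else is named, with each barrier counted from the separated molecules. The whole step comes with a reaction energy in electronic energy between the separate, relaxed molecules of the two sides at ωB97M-V/def2-TZVP//B3LYP-D3(BJ)/def2-SVP in the gas phase that comes to -50.3 kcal/mol. What does it cost to bend the two partners into shape, and what comes back from their contact? The 14.7 kcal/mol of electronic energy to distort partner A, the 4.4 kcal/mol of electronic energy to distort partner B and the electronic interaction energy of -15.0 kcal/mol between them add up to the barrier of 4.1 kcal/mol in electronic energy above the separated molecules at B3LYP-D3(BJ)/def2-SVP in the gas phase. Surroundings next, with two continuum models on that same climb. Going from the gas phase to the SMD (solvation model based on density) continuum model of acetonitrile at B3LYP-D3(BJ)/def2-SVP, in electronic energy, raises the barrier, counted from the separated molecules, by 1.5 kcal/mol. Going from the gas phase to the SMD (solvation model based on density) continuum model of toluene at B3LYP-D3(BJ)/def2-SVP, in electronic energy, raises the barrier, counted from the separated molecules, by 1.3 kcal/mol. Back to the isolated pair, and across the methods. On the geometries optimised at B3LYP-D3(BJ)/def2-SVP, the saddle point's and those of the minima on both sides, the barrier in electronic energy above the separated molecules in the gas phase comes to 4.1 kcal/mol at B3LYP-D3(BJ)/def2-SVP, 3.8 kcal/mol at B3LYP-D3(BJ)/6-31G(d), 6.8 kcal/mol at B3LYP-D3(BJ)/def2-TZVP, 3.7 kcal/mol at PBE0-D3(BJ)/def2-SVP and 9.5 kcal/mol at ωB97M-V/def2-TZVP. The blind forecast of 11.0 kcal/mol for the barrier in electronic energy above the separated molecules at ωB97M-V/def2-TZVP//B3LYP-D3(BJ)/def2-SVP in the gas phase came out 1.5 kcal/mol too high, which counts as a hit.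

On the orbital side, the gap from the HOMO of partner B to the LUMO of partner A at B3LYP-D3(BJ)/def2-SVP, 4.3 eV, is smaller than the gap from the HOMO of partner A to the LUMO of partner B at B3LYP-D3(BJ)/def2-SVP, 6.7 eV. The bond orders are of Wiberg's kind, in the IAO basis and the charges are IAO charges, at B3LYP-D3(BJ)/def2-SVP. At the saddle point itself, partner B has given up 0.10 e of charge at the transition state, and partner A has taken up 0.10 e of charge at the transition state.

Now the bonds themselves, and how far each has come. The forming pair stands at a bond order of 0.30 for C3-C6 at the transition state and a bond order of 0.18 for S8-C5. The two bonds already present in the partners stand at a bond order of 2.11 for C3-N1 and a bond order of 1.57 for C6-C5. Counted along the path, C3-C6 has made 30% of its change in bond order, and S8-C5 has made 19% of its change in bond order. The two forming bonds have made 25% of their change in bond order on average. The blind forecast that the transition state would be early holds: this is an early transition state.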